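`C[C:3](=O)[O:9]/[CH:6]=[C:7](/CC#N)[C:4](C)=[O:2]>>C[C:3](=O)[O:2]/[C:4](C)=[C:7](/CC#N)[CH:6]=[O:9]`

`C[C:3](=O)[O:9]/[CH:6]=[C:7](/[N+](=O)[O-])[C:4](C)=[O:2]>>C[C:3](=O)[O:2]/[C:4](C)=[C:7](/[N+](=O)[O-])[CH:6]=[O:9]`

The pair shown is made of two reactions of a single class: from left to right as drawn, a 1,5-shift of an acyl group between the two oxygens of an enol ester of a 1,3-dicarbonyl compound each time.

The cyanomethyl member and the nitro member differ in one group, the one on C7: a cyanomethyl group in the cyanomethyl member, a nitro group in the nitro member. On the left-hand side of each reaction stands an enol ester. Its acetyl carbon C3 is bonded to O9, O9 is bonded to the vinyl carbon C6, which bears one hydrogen, and C6 is double-bonded to C7. C7 also carries a ketone, with C4 as its carbonyl carbon and O2 as its oxygen, and a methyl group sits on C4. On the right-hand side stands an enol ester again, with the acetyl carbon C3 on O2, C4 as the enol carbon, and C6 and O9 as an aldehyde on C7. In both reactions the right-hand side has the O2-C3 bond, and the O9-C3 bond is gone. C4-C7 and C6-O9 rise to double bonds; O2-C4 and C7-C6 drop to single bonds. The varied group therefore stands on C7, an atom with two of these bonds, two bonds away from O2 and from O9. In the cyanomethyl member a methylene carbon on C7 carries the cyano group; in the nitro member the nitrogen is bonded directly to C7.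

A difference of 1.0 kcal/mol or less is too close to call; above that, the lower reaction energy is the more negative or less positive one; the same structures, those optimised at B3LYP-D3(BJ)/def2-SVP, are used at both levels; only the level changes; the reaction energies stay electronic and in the gas phase; a reaction energy is, for both members, the difference between the reactant and the product, each at its lowest located minimum, left-hand side subtracted from right-hand side.

The cyanomethyl member has a reaction energy of 3.8 kcal/mol at B3LYP-D3(BJ)/def2-SVP, the nitro member one of 0.8 kcal/mol, so that the nitro member lies 3.0 kcal/mol lower.

At B3LYP-D3(BJ)/def2-TZVP the cyanomethyl member shows a reaction energy of 3.5 kcal/mol, the nitro member one of 2.0 kcal/mol: the nitro member is lower in reaction energy by 1.5 kcal/mol.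

Subtracting the cyanomethyl member's reaction energy from the nitro member's gives the energy of a formal exchange: the nitro member's reaction forwards, the cyanomethyl member's backwards.

Putting B3LYP-D3(BJ)/def2-TZVP in place of B3LYP-D3(BJ)/def2-SVP shifts the cyanomethyl member's reaction energy by -0.3 kcal/mol and the nitro member's by +1.2 kcal/mol; the difference was -3.0 kcal/mol and becomes -1.5 kcal/mol: a change of 1.5 kcal/mol.

In this class, where 309 pairs of 233 reactions are counted, by size, reaction energies shift by 0.4 kcal/mol in the median and differences change by 0.2 kcal/mol; eight in ten differences change by no more than 1.0 kcal/mol; of 83 pairs with a lower member at B3LYP-D3(BJ)/def2-SVP, that member is still the lower at B3LYP-D3(BJ)/def2-TZVP in 58, the other one in none, and the call is too close in 25; this pair was itself counted.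

If the pair is a new one of this class, take the difference at B3LYP-D3(BJ)/def2-TZVP to be its value at B3LYP-D3(BJ)/def2-SVP: within 1.0 kcal/mol of that value eight times out of ten; in 58 of the 83 ranked pairs the lower member stays the same; for a single reaction energy the median shift is 0.4 kcal/mol, two times the difference's 0.2 kcal/mol or more; the 1.0 kcal/mol reflects how the differences scatter, not how accurate either level is.

Carried over unchanged, this pair's difference would be off by 1.5 kcal/mol, outside the 1.0 kcal/mol allowed; the ranking is the same both times: the nitro member lies lower at B3LYP-D3(BJ)/def2-SVP and at B3LYP-D3(BJ)/def2-TZVP.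

How often such an estimate holds was counted on some computed cases of the class; for further cases it may hold less often.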